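Question: what does this step do to its molecules and to the bonds between its named atoms? On the left of `C[Se@:5](=[O:7])[C:1](C)(C)[CH2:8]Cc1ccco1>>C[Se:5][OH:7].C[C:1](C)=[CH:8]Cc1ccco1`, Se5 carries a methyl group and the doubly bonded oxygen O7, and it is bonded to C1. The step drawn here, read from left to right, is a selenoxide syn elimination. The left side is one molecule. C1 bears two methyl groups beside Se5. C8, next to C1, is a methylene carbon, and one of its two hydrogens is H8. A second methylene group links C8 to a furan ring, at the ring carbon next to the ring oxygen. Se5 is drawn as a stereocentre.

The right side has two molecules. In `C[Se:5][OH:7]`, selenium bears a methyl group and a hydroxyl group, and Se5, O7 and H8 all stand in this molecule. The other molecule, `C[C:1](C)=[CH:8]Cc1ccco1`, is an alkene that holds C1 and C8. New on the right is H8-O7, the bond of the hydroxyl group. H8-C8 breaks and C1-Se5 breaks, and C8-C1 rises to a double bond. The selenium-oxygen bond is drawn double on the left and single on the right. Selenium on the right carries two groups, and its stereocentre is gone.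

The class is one in which one molecule becomes two; a single level serves throughout, B3LYP-D3(BJ)/def2-SVP in the gas phase, for geometries and harmonic frequencies too; each reaction energy is the difference between the separate, relaxed molecules of the two sides: what the product side has, less what the reactant side has. A correction of -2.6 kcal/mol leads from this step's reaction energy of 3.4 kcal/mol in electronic energy to 0.8 kcal/mol with zero-point energy. Splitting one molecule into two turns some vibrations into free motion; each vibration holds zero-point energy even at absolute zero, and the product side carries less of that energy. Over 8,144 computed steps of every class in which one molecule becomes two (up to 24 non-hydrogen atoms), -3.8 kcal/mol is the median correction, and from -5.0 kcal/mol to -2.4 kcal/mol lie four in five; for a step whose class is not counted, that gives: electronic reaction energy less 3.8 kcal/mol, margin 1.4 kcal/mol. Counting this class alone, 106 steps give a median correction of -2.3 kcal/mol, four in five between -2.7 kcal/mol and -1.9 kcal/mol; the step told here stands inside that range. The reaction energy with zero-point energy of a further step of this class is estimated by its electronic reaction energy less 2.3 kcal/mol, the margin being 0.4 kcal/mol, that range's farthest reach from its median; such a margin covers the correction alone and says nothing of how accurate either reaction energy is. The coarser rule, worked on this step, gives -0.4 kcal/mol where the calculation has 0.8 kcal/mol: 1.2 kcal/mol apart, inside the coarser rule's margin of 1.4 kcal/mol. By the class's median, 3.4 kcal/mol less 2.3 kcal/mol, the estimate for this step is 1.1 kcal/mol: a gap of 0.3 kcal/mol to the computed 0.8 kcal/mol, inside the class's margin of 0.4 kcal/mol; of the two the class's rule lands nearer.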